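Take the groups on the reacting atoms as you see them drawn in `COC(=O)[C@@:8]12[C@H](c3ccsc3)C[C@@H:5]([CH:6]=[CH:3]1)[O:7][C:2]2=O>>COC(=O)[C:8]1=[CH:3][CH:6]=[CH:5]C[C@H]1c1ccsc1.O=[C:2]=[O:7]`. C8 carries the methyl ester group, and the ring carbon next to it carries the thiophene ring. C2 is a carbonyl carbon bonded to C8 and to O7, and O7 is bonded to C5. C6 and C3 are the two alkene carbons that link C5 to C8.

What has to change? C8-C2 breaks and C5-O7 breaks, and C2 and O7 leave as carbon dioxide. In the same step, O7-C2 gains double-bond character, C3-C6 drops to a single bond, and both C8-C3 and C6-C5 rise to double bonds. As drawn, from left to right, this step is a retro-Diels-Alder loss of carbon dioxide from the bicyclic adduct of a 2-pyrone and an alkene.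

Where was the geometry found? The saddle point and the minima on both sides were optimised at B3LYP-D3(BJ)/def2-SVP, and every other level here is a single point on those structures. The optimised saddle point is s-trans: the non-reacting carbonyl group on C8 has its oxygen on the side of its bond to C8 away from the forming double bond C8-C3.

Now you can ask two questions. How high is the barrier, and how far does the number differ from level to level? The level here is B3LYP-D3(BJ)/def2-SVP in the gas phase and the kind of energy electronic energy, save where another is named; a barrier is measured from the reactant at its lowest located minimum. The step faces a 30.6 kcal/mol barrier above the reactant at its lowest located minimum, in electronic energy at B3LYP-D3(BJ)/def2-SVP in the gas phase. Between its two sides you find a reaction energy between the separate, relaxed molecules of the two sides, in electronic energy at B3LYP-D3(BJ)/def2-SVP in the gas phase that comes to -10.5 kcal/mol.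

What does M06-2X/6-311+G(d,p) give on the same structures? The step faces a 37.1 kcal/mol barrier above the reactant at its lowest located minimum, in electronic energy at M06-2X/6-311+G(d,p)//B3LYP-D3(BJ)/def2-SVP in the gas phase. Its two sides show a reaction energy between the separate, relaxed molecules of the two sides, in electronic energy at M06-2X/6-311+G(d,p)//B3LYP-D3(BJ)/def2-SVP in the gas phase that comes to -9.1 kcal/mol. And the shift? Set against B3LYP-D3(BJ)/def2-SVP, M06-2X/6-311+G(d,p)//B3LYP-D3(BJ)/def2-SVP raises the barrier, counted from the reactant at its lowest located minimum, by 6.5 kcal/mol, both in electronic energy in the gas phase.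

Now take ωB97X-D/def2-TZVP, again on those structures. Here you have a 36.2 kcal/mol barrier above the reactant at its lowest located minimum, in electronic energy at ωB97X-D/def2-TZVP//B3LYP-D3(BJ)/def2-SVP in the gas phase. The two sides come with a reaction energy between the separate, relaxed molecules of the two sides, in electronic energy at ωB97X-D/def2-TZVP//B3LYP-D3(BJ)/def2-SVP in the gas phase that comes to -13.1 kcal/mol. What is the shift this time? Set against B3LYP-D3(BJ)/def2-SVP, ωB97X-D/def2-TZVP//B3LYP-D3(BJ)/def2-SVP raises the barrier, counted from the reactant at its lowest located minimum, by 5.6 kcal/mol, both in electronic energy in the gas phase.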